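The five-membered ring of `CO[c:8]1[cH:2][cH:1]o[cH:9]1` contains one oxygen atom, and C1 and C9 are both bonded to it. C9 also stands next to C8, which carries the methoxy group, while C1 is joined to C2, which bears only hydrogen. In `CCOC(=O)C[CH:6]=[O:3]`, C6 and O3 make up the aldehyde group, and one methylene group separates C6 from the ester group. Read as drawn, the reaction is `CO[c:8]1[cH:2][cH:1]o[cH:9]1.CCOC(=O)C[CH:6]=[O:3]>>CCOC(=O)C[C@@H:6]1[C@@H:9]2O[C@@H:1]([CH:2]=[C:8]2OC)[O:3]1`. As drawn, from left to right, this step is a hetero-Diels-Alder reaction of a diene with a heterodienophile. Two bonds form, C9-C6 and C1-O3. C6-O3 drops to a single bond, C8-C2 rises to a double bond, and C9-C8 and C2-C1 drop to single bonds. C1 ends up bonded to two oxygen atoms, the ring oxygen and O3. At the transition state the reacting atoms form a ring of six atoms, and the arrangement is exo.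

From the structures one would expect the aldehyde to be a poor partner, since it should be only modestly activated. Its strong pi bond should be repaid only in part by the new carbon-oxygen bond. The forecaster reasoned that the five-membered ring would also have to give up its own ring stabilisation. The forecaster judged that these costs would weigh on both the barrier and the reaction energy. It expected some help for the reaction energy from the new acetal carbon and from dispersion between the two fragments, and it expected the two costs to offset that help.

Unless something else is named, barriers are counted from the separated molecules and given in electronic energy, in the gas phase, at ωB97M-V/def2-TZVP//B3LYP-D3(BJ)/def2-SVP. For this saddle point the calculation gives a 16.3 kcal/mol barrier in electronic energy above the separated molecules at ωB97M-V/def2-TZVP//B3LYP-D3(BJ)/def2-SVP in the gas phase. The blind forecast of 26.0 kcal/mol for the barrier in electronic energy above the separated molecules at ωB97M-V/def2-TZVP//B3LYP-D3(BJ)/def2-SVP in the gas phase was 9.7 kcal/mol too high.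

The same saddle point can also be taken through other levels of theory. On the geometries optimised at B3LYP-D3(BJ)/def2-SVP, the saddle point's and those of the minima on both sides, the barrier in electronic energy above the separated molecules in the gas phase comes to 14.1 kcal/mol at B3LYP-D3(BJ)/def2-SVP, 18.5 kcal/mol at B3LYP-D3(BJ)/def2-TZVP, 17.8 kcal/mol at M06-2X/def2-TZVP, 13.6 kcal/mol at PBE0-D3(BJ)/def2-TZVP and 16.3 kcal/mol at ωB97M-V/def2-TZVP. Three of these values can be set against the level of the geometries. With B3LYP-D3(BJ)/def2-SVP as the reference, B3LYP-D3(BJ)/def2-TZVP//B3LYP-D3(BJ)/def2-SVP gives a barrier, counted from the separated molecules, that is 4.4 kcal/mol higher, in electronic energy in the gas phase. In a second comparison, with B3LYP-D3(BJ)/def2-SVP as the reference, M06-2X/def2-TZVP//B3LYP-D3(BJ)/def2-SVP gives a barrier, counted from the separated molecules, that is 3.7 kcal/mol higher, in electronic energy in the gas phase. In a third comparison, with B3LYP-D3(BJ)/def2-SVP as the reference, PBE0-D3(BJ)/def2-TZVP//B3LYP-D3(BJ)/def2-SVP moves the barrier, counted from the separated molecules, by no more than 0.5 kcal/mol, in electronic energy in the gas phase: the two values count as about the same.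

The step leads to the bicyclic product `CCOC(=O)C[C@H]1O[C@@H]2C=C(OC)[C@H]1O2`. The path has a reaction energy that comes to 0.9 kcal/mol in electronic energy between the minima at the two ends of the path at ωB97M-V/def2-TZVP//B3LYP-D3(BJ)/def2-SVP in the gas phase. The geometries' own level yields a reaction energy that comes to 7.1 kcal/mol in electronic energy between the minima at the two ends of the path at B3LYP-D3(BJ)/def2-SVP in the gas phase. The calculation arrives at a reaction energy that comes to -7.1 kcal/mol in electronic energy between the separate, relaxed molecules of the two sides at ωB97M-V/def2-TZVP//B3LYP-D3(BJ)/def2-SVP in the gas phase. The blind forecast of -3.0 kcal/mol for the reaction energy in electronic energy between the separate, relaxed molecules of the two sides at ωB97M-V/def2-TZVP//B3LYP-D3(BJ)/def2-SVP in the gas phase was 4.1 kcal/mol too high.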